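`Clc1ccc([CH:8]=[N+:9]=[N-:1])cc1.N#CC[C:7]#[CH:6]>>N#CC[C:7]1=[CH:6][C@H:8](c2ccc(Cl)cc2)[N:9]=[N:1]1`

`[CH2:8]=[N+:9]=[N-:1].N#CC[C:7]#[CH:6]>>N#CC[C:7]1=[CH:6][CH2:8][N:9]=[N:1]1`

The two reactions shown share their class: either one, taken from left to right as drawn, is a 1,3-dipolar cycloaddition of a diazo compound to an alkyne.

One group separates the two reactions: on C8 of the diazo compound, the 4-chlorophenyl member carries a 4-chlorophenyl ring where the hydrogen member carries a hydrogen. On the left-hand side of each stand two molecules. One is that diazo compound, a chain of C8, N9 and N1 with a double bond between each neighbouring pair, a formal plus charge on N9 and a formal minus charge on N1. The other is the same terminal alkyne in both reactions: C6, bearing a hydrogen, is triply bonded to C7, and C7 carries a methylene with a cyano group on it. On the right-hand side stands one molecule with a five-membered ring made of C8, N9, N1, C7 and C6, and the formal charges are gone. Two bonds are new there: C8-C6 forms and N1-C7 forms. C8-N9 drops to a single bond. C6-C7, triple on the left, is a double bond on the right. No pair of bonded atoms comes apart. The changed group stands directly on C8, one of the atoms whose bonds change: on the left at the carbon end of the diazo chain, on the right on the ring carbon between N9 and C6. In the 4-chlorophenyl member the chlorine stands on the ring carbon opposite the one bonded to C8.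

Both reaction energies are defined alike: the difference between the separate, relaxed molecules of the two sides, with the left-hand side subtracted; the four reaction energies are electronic energies, computed for the gas phase; reaction energies are ranked with their signs, the more negative being the lower, and not ranked at 1.0 kcal/mol or less apart; the four numbers rest on the structures optimised at B3LYP-D3(BJ)/def2-SVP.

The reaction energies at B3LYP-D3(BJ)/def2-SVP are -52.1 kcal/mol (the 4-chlorophenyl member) and -58.7 kcal/mol (the hydrogen member); the hydrogen member's reaction energy is the lower of the two, by 6.6 kcal/mol.

At ωB97M-V/def2-TZVP, -56.2 kcal/mol is computed as the reaction energy of the 4-chlorophenyl member, -60.9 kcal/mol as that of the hydrogen member; the hydrogen member's reaction energy is the lower of the two, by 4.7 kcal/mol.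

The difference, the hydrogen member's reaction energy less the 4-chlorophenyl member's, is itself a reaction energy: that of a formal exchange, the hydrogen member's reaction run forwards and the 4-chlorophenyl member's run backwards.

As the level changes, the 4-chlorophenyl member's reaction energy shifts by -4.1 kcal/mol, the hydrogen member's by -2.2 kcal/mol; that takes the difference from -6.6 kcal/mol to -4.7 kcal/mol: a change of 1.9 kcal/mol.

From 315 reactions of this class 329 pairs were formed and counted: this change of level shifts a reaction energy by 2.5 kcal/mol and the difference within a pair by 0.5 kcal/mol, median sizes; in eight pairs out of ten the difference changes by at most 1.6 kcal/mol; ranking is possible at B3LYP-D3(BJ)/def2-SVP for 261 pairs: at ωB97M-V/def2-TZVP the ranking comes out the same in 236, opposite in 6, too close to call in 19; that count includes this pair.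

Looking ahead to the next pair of this class, the difference at B3LYP-D3(BJ)/def2-SVP serves as the estimate at ωB97M-V/def2-TZVP, to within 1.6 kcal/mol eight times out of ten; of the 261 ranked pairs the ranking survives in 236; the 0.5 kcal/mol of a difference compares with 2.5 kcal/mol for a reaction energy on its own: at least double; the 1.6 kcal/mol reflects how the differences scatter, not how accurate either level is.

Held against that rule, this pair's difference changes by 1.9 kcal/mol, outside the rule's 1.6 kcal/mol; the ranking is the same both times: the hydrogen member lies lower at B3LYP-D3(BJ)/def2-SVP and at ωB97M-V/def2-TZVP.

How often such an estimate holds was counted on some computed cases of the class; for further cases it may hold less often.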